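`F[Si:2](F)(F)[CH2:5]/[CH:6]=[CH:9]/Cl>>F[Si:2](F)(F)[C@H:9](Cl)[CH:6]=[CH2:5]`

`FC(F)(F)c1cccc(/[CH:9]=[CH:6]/[CH2:5][Si:2](F)(F)F)c1>>FC(F)(F)c1cccc([C@@H:9]([CH:6]=[CH2:5])[Si:2](F)(F)F)c1`

Each of the two reactions drawn here, read from left to right, is a 1,3-silyl shift of an allylsilane.

One thing changes between these two structures: the group on C9. In the chloro member C9 carries a chlorine atom. In the 3-(trifluoromethyl)phenyl member C9 carries a phenyl ring, and that ring has a trifluoromethyl group meta to the point where C9 is attached. The rest of the two starting materials is the same. Each is an allylsilane with a trifluorosilyl group on the methylene carbon C5, a single bond from C5 to C6, and a trans double bond from C6 to C9.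

In both members Si2-C9 forms and Si2-C5 breaks in the same step. Si2 keeps its three fluorine atoms and ends up at the other end of the three-carbon chain. As drawn, C5-C6 rises to a double bond and C6-C9 drops to a single bond.

The changed group therefore sits directly on a reacting atom: C9 is the carbon that takes up the new bond to silicon. In the 3-(trifluoromethyl)phenyl member the ring's trifluoromethyl group lies further off, out on the ring.

Each product is again an allylsilane, now with a terminal vinyl group made up of C6 and C5. C9 bears that vinyl group, Si2, one hydrogen and the chlorine atom or the substituted phenyl ring, which makes it a stereocentre, drawn as one enantiomer.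

Either member's barrier starts from the reactant at its lowest located minimum; each structure is optimised at B3LYP-D3(BJ)/def2-SVP, and the harmonic frequencies are computed on it at the same level; all barriers here come from one level, B3LYP-D3(BJ)/def2-SVP, in the gas phase; a gap is called only where it is larger than 1.0 kcal/mol; the zero-point-corrected energy is the electronic energy plus the zero-point energy of the harmonic vibrations.

In electronic energy the barrier is 50.8 kcal/mol for the chloro member and 47.1 kcal/mol for the 3-(trifluoromethyl)phenyl member; the 3-(trifluoromethyl)phenyl member's is the lower by 3.7 kcal/mol.

In the zero-point-corrected energy, the chloro member has a barrier of 50.0 kcal/mol and the 3-(trifluoromethyl)phenyl member one of 46.2 kcal/mol; between the two lies a gap of 3.8 kcal/mol, the 3-(trifluoromethyl)phenyl member being the lower.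

The chloro member's barrier moves by -0.8 kcal/mol from electronic energy to the zero-point-corrected energy, the 3-(trifluoromethyl)phenyl member's by -0.9 kcal/mol; taken as the 3-(trifluoromethyl)phenyl member's barrier less the chloro member's, the gap is -3.7 kcal/mol in electronic energy and -3.8 kcal/mol in the zero-point-corrected energy, a move of 0.1 kcal/mol.

With 245 pairs of 186 reactions of this class counted, the sizes of the moves have these medians: 1.0 kcal/mol for a barrier, 0.1 kcal/mol for a gap; for eight of ten gaps the move is 0.2 kcal/mol or less; where the gap is called in electronic energy, in 158 pairs, the order holds in the zero-point-corrected energy in 152, turns in none and is too close to call in 6; this pair is among those counted.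

When a further pair of the class is taken up, take the gap in electronic energy as the estimate of the gap in the zero-point-corrected energy, usually to within 0.2 kcal/mol; against a gap's 0.1 kcal/mol, a barrier's own median move is 1.0 kcal/mol: twice as much or more; what is counted is how the change of the kind of energy carries through a pair, not the error of the harmonic treatment.

For this pair the gap's move is 0.1 kcal/mol: within the 0.2 kcal/mol of eight in ten; the 3-(trifluoromethyl)phenyl member has the lower barrier in electronic energy and in the zero-point-corrected energy alike: the order holds.

How often such an estimate holds was counted on some computed cases of the class; for further cases it may hold less often.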